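Question: how high is the barrier for the addition of `C[C:9](N)=[O:1]` to `C/[N:2]=[CH:4]\N`, and how does the number differ among the levels applied to this saddle point?

Answer: at the saddle point the reacting atoms O1, C9, N2 and C4 form a ring of four atoms, and every bond that changes lies in it. The labelled reaction is `C[C:9](N)=[O:1].C/[N:2]=[CH:4]\N>>C[N:2]1[C:9](C)(N)[O:1][CH:4]1N`. In the amide `C[C:9](N)=[O:1]`, C9 is doubly bonded to O1 and carries a methyl and an amino group. In the amidine `C/[N:2]=[CH:4]\N`, N2 carries a methyl group and is doubly bonded to C4, which carries an amino group and a hydrogen. Two bonds form, N2-C9 and C4-O1. C9-O1 drops to a single bond, and C4-N2 drops to a single bond as well. The product `C[N:2]1[C:9](C)(N)[O:1][CH:4]1N` holds these atoms joined by single bonds.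

The saddle point and the minima on both sides were optimised at B3LYP-D3(BJ)/def2-SVP; each other level is a single point on those structures. A convention comes ahead of any energy: unless something else is named, an energy here is an electronic energy at B3LYP-D3(BJ)/def2-SVP in the gas phase, and a barrier is counted from the separated molecules.

How high is the barrier at the level of the optimisation? The calculation finds a 36.2 kcal/mol barrier in electronic energy above the separated molecules at B3LYP-D3(BJ)/def2-SVP in the gas phase.

What does the level with the same basis set give? Here the result is a 42.1 kcal/mol barrier in electronic energy above the separated molecules at B3LYP/def2-SVP//B3LYP-D3(BJ)/def2-SVP in the gas phase. Against the level of the optimisation, going from B3LYP-D3(BJ)/def2-SVP to B3LYP/def2-SVP//B3LYP-D3(BJ)/def2-SVP, in electronic energy in the gas phase, raises the barrier, counted from the separated molecules, by 5.9 kcal/mol.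

And the remaining level? For it the computed value is a 39.3 kcal/mol barrier in electronic energy above the separated molecules at M06-2X/def2-TZVP//B3LYP-D3(BJ)/def2-SVP in the gas phase. As for the shift, going from B3LYP-D3(BJ)/def2-SVP to M06-2X/def2-TZVP//B3LYP-D3(BJ)/def2-SVP, in electronic energy in the gas phase, raises the barrier, counted from the separated molecules, by 3.1 kcal/mol.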